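`CC(C)(C)O/[C:10]([CH:2]=[CH2:3])=[CH:5]/[CH:6]=[CH:7]\[CH3:1]>>CC(C)(C)O[C:10](=[CH:2]/[CH3:3])/[CH:5]=[CH:6]\[CH:7]=[CH2:1]`

`F/[C:10]([CH:2]=[CH2:3])=[CH:5]/[CH:6]=[CH:7]\[CH3:1]>>F[C:10](=[CH:2]/[CH3:3])/[CH:5]=[CH:6]\[CH:7]=[CH2:1]`

Taken from left to right as drawn, the one reaction is a [1,7]-sigmatropic hydrogen shift and so is the other.

Both reactions share one chain of seven carbon atoms, running C1, C7, C6, C5, C10, C2, C3 in that order. On the left-hand side of the tert-butoxy member and of the fluoro member alike, C1 is the methyl end of this chain and bears H1, while C3 is a methylene end. On the right-hand side, C3 is the methyl end and bears the former H1, and C1 is the methylene end. The H1-C3 bond forms and the H1-C1 bond breaks. Along the chain, C2-C3, C5-C10 and C7-C6, the three double bonds of the left-hand side, each drop to a single bond, while C1-C7, C6-C5 and C10-C2 each rise to a double bond. The one group that differs stands on C10, on both sides of each reaction: the tert-butoxy member has an oxygen atom there, which carries a tert-butyl group, and the fluoro member has a fluorine atom. C10 is itself one of the atoms whose carbon-carbon bonds change. It stands two bonds from C3 and four bonds from C1.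

A difference of 1.0 kcal/mol or less is too close to call; above that, the lower reaction energy is the more negative or less positive one; the four numbers rest on the structures optimised at B3LYP-D3(BJ)/def2-SVP; both reaction energies are defined alike: the difference between the reactant and the product, each at its lowest located minimum, with the left-hand side subtracted; the four reaction energies are electronic energies, computed for the gas phase.

At B3LYP/def2-SVP the tert-butoxy member shows a reaction energy of 2.0 kcal/mol, the fluoro member one of 0.9 kcal/mol: a difference of 1.1 kcal/mol, and the fluoro member lies lower.

At B3LYP-D3(BJ)/def2-SVP, 0.9 kcal/mol is computed as the reaction energy of the tert-butoxy member, 0.9 kcal/mol as that of the fluoro member, one and the same value to the tenth: no lower member is named.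

Subtracting the tert-butoxy member's reaction energy from the fluoro member's gives the energy of a formal exchange: the fluoro member's reaction forwards, the tert-butoxy member's backwards.

The tert-butoxy member's reaction energy shifts by -1.1 kcal/mol between B3LYP/def2-SVP and B3LYP-D3(BJ)/def2-SVP; the fluoro member's shifts by 0.0 kcal/mol; with its sign, the difference is -1.1 kcal/mol before and 0.0 kcal/mol after the change, 1.1 kcal/mol apart.

The count for this class covers 164 pairs built from 66 reactions: the median shift of a reaction energy is 1.1 kcal/mol in size, the median change of a difference 0.3 kcal/mol; eight in ten differences change by 0.7 kcal/mol or less; a lower member is named at B3LYP/def2-SVP in 92 pairs; at B3LYP-D3(BJ)/def2-SVP that member stays lower in 82, gives way in none, and the call is too close in 10; this pair is part of that count.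

On a further pair from this class, take the difference as it stands at B3LYP/def2-SVP and use that value at B3LYP-D3(BJ)/def2-SVP: eight pairs out of ten stay within 0.7 kcal/mol; the lower member stays the lower in 82 of 92 pairs that can be ranked; single reaction energies are shifted at least twice as much, 1.1 kcal/mol against 0.3 kcal/mol in the median; what is measured is the change of level, not the error of either level.

The rule, applied to this pair, misses by 1.1 kcal/mol, outside the 0.7 kcal/mol allowed; the fluoro member lies lower at B3LYP/def2-SVP, while at B3LYP-D3(BJ)/def2-SVP no lower member can be named.

How often such an estimate holds was counted on some computed cases of the class; for further cases it may hold less often.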